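Let us put the two reactants side by side on the board: `C/C=C(/C)C=O` for the hydrogen member and `C/C(N)=C(/C)C=O` for the amino member. With labels the step of the hydrogen member is `C/[CH:1]=[C:5](/C)[CH:8]=O>>C[CH2:1][C:5](C)=[C:8]=O`, and that of the amino member is `C/[C:5]([CH:8]=O)=[C:1](/C)N>>C[C:5](=[C:8]=O)[CH:1](C)N`. In both, C8 is the formyl carbon and bears H8 and the oxygen. C5 sits between C8 and C1 and carries a methyl group. C1 carries a methyl group as well, and beside it either a hydrogen or an amino group. The one change therefore sits directly on an atom that takes up a new bond.

What must happen can be read off the drawings. C1-H8 forms and C8-H8 breaks. C5-C8 rises to a double bond, and C5-C1 drops to a single bond. The four reacting atoms C1, C5, C8 and H8 make a ring of four at the transition state, and the product is a ketene.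

Before we look at any number, here is what a forecaster who saw only the structures made of it. The forecaster pictured H8 as partly hydridic when it leaves the carbonyl carbon. It reasoned that the plain alkene carbon of the hydrogen member would offer such a hydrogen no special welcome. It reasoned that the nitrogen lone pair would leave C1 at the positive end of a push-pull chain, so that C1 should be a better acceptor. The forecaster thought that the same conjugation would steady the amino reactant and would be missing in the product, which should count against the amino member. It judged that the acceptor effect at C1 should outweigh this. The margin was expected to stay moderate, since both shifts should be ruled by the same four-membered arrangement.

Now we need energies, and the convention comes with them: barriers are counted from the reactant as the data set optimised it on its own; unless something else is named they are given in electronic energy, in the gas phase, at B3LYP-D3/TZVP. The energies are the RGD1 data set's own, at B3LYP-D3/TZVP; the set assigned each saddle point to its reaction with a trained classifier and reports no path followed from any of them at a DFT level; bond orders and charges are ours, at B3LYP-D3(BJ)/def2-SVP on the data set's geometries.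

On which member has the advantage, the calculation gives its answer: the blind forecast that the amino member would have the lower barrier holds: the barrier in electronic energy at B3LYP-D3/TZVP in the gas phase (above the reactant as the data set optimised it on its own) for the hydrogen member, 71.7 kcal/mol, is higher than that for the amino member, 59.9 kcal/mol. From one member to the other, the calculation gives the difference directly: the barrier in electronic energy at B3LYP-D3/TZVP in the gas phase (above the reactant as the data set optimised it on its own) of the amino member lies 11.8 kcal/mol below that of the hydrogen member. On the size of that gap: the blind forecast of 4.0 kcal/mol for the gap by which the amino member would lie below the other, both barriers taken in electronic energy at B3LYP-D3/TZVP in the gas phase (above the reactant as the data set optimised it on its own), came out 7.8 kcal/mol too small.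

Next we look at where each step comes out. The calculation finds that the reaction energy in electronic energy at B3LYP-D3/TZVP in the gas phase (between the molecules of the two sides, each as the data set optimised it on its own) for the amino member, 15.4 kcal/mol, is higher than that for the hydrogen member, 3.9 kcal/mol.

Then the two saddle points. On their position between the two sides: the transition state is central in both members. The amino group stands on C1. The bond to ask about next is C1-H8, with C8-H8 beside it. For the hydrogen member the calculation gives that C1-H8 at the transition state of the hydrogen member, 1.56 Å, is longer than C8-H8, 1.36 Å. For the amino member it gives that C8-H8 at the transition state of the amino member, 1.38 Å, is shorter than C1-H8, 1.58 Å. Setting the members side by side, the two members are about the same in the C1-H8 distance, the C8-H8 distance and the charge on C8, all at the transition state.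

That leaves the charges, and a word on what they are: the charges are IAO charges and the bond orders are of Wiberg's kind, in the IAO basis, at B3LYP-D3(BJ)/def2-SVP on the data set's geometries. On the substituted carbon the calculation finds that the charge on C1 at the transition state of the hydrogen member, -0.03 e, is more negative than that at the transition state of the amino member, 0.22 e. On the migrating hydrogen it finds that the charge on H8 at the transition state of the hydrogen member, 0.05 e, is more positive than that at the transition state of the amino member, 0.00 e.

Which charge on H8 goes with which barrier in this pair?

In this pair the lower barrier in electronic energy at B3LYP-D3/TZVP in the gas phase goes with the more negative charge on H8 at the transition state.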